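Which bonds have to be made and broken in `C[C:4](=[CH2:5])[CH-:2][N+:3]#[C:6]C1OCCO1>>C[C:4]1=[CH:2][N:3]=[C:6](C2OCCO2)[CH2:5]1`?

C6-C5 has to be made, and as drawn no bond has to be broken. As drawn, from left to right, this step is a 1,5-electrocyclisation of a C-vinyl nitrile ylide. In the reactant, the atoms C5, C4, C2, N3 and C6 stand in an open chain. C5 is a methylene end, joined by the double bond C4-C5 to C4, which also bears a methyl group. C2 bears one hydrogen and the formal negative charge. N3 bears the formal positive charge and is joined by a triple bond to C6. C6 carries a dioxolane ring, attached through the carbon between its two oxygen atoms. C6 and C5 are the two ends of the chain, so the new bond C6-C5 closes a five-membered ring in the product. In that ring, C4-C5 drops to a single bond, C2-C4 rises to a double bond and C6-N3 drops to a double bond. C5 is now a methylene group between C4 and C6, C6 bears N3, C5 and the dioxolane ring, and the formal charges are gone.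

Measured from the reactant at its lowest located minimum, the two barriers share one level, B3LYP-D3(BJ)/def2-SVP in the gas phase, which also gave geometries and harmonic frequencies; in this class one molecule passes through the saddle point. Vibrations keep half a quantum each even at absolute zero: the zero-point energy; its change on the way to the saddle point goes into the barrier. For this step the calculation gives 15.2 kcal/mol in electronic energy and 14.9 kcal/mol with zero-point energy: its correction is -0.3 kcal/mol. 145 of this class's steps give a median correction of -0.4 kcal/mol; their middle four fifths span -0.6 kcal/mol to -0.2 kcal/mol; the step told here lies inside that range. A margin of 0.2 kcal/mol around the electronic barrier less 0.4 kcal/mol took in at least four in five of these steps: keep it for a further step. 15.2 kcal/mol less 0.4 kcal/mol leaves 14.8 kcal/mol; computed: 14.9 kcal/mol; the gap, 0.1 kcal/mol, lies inside the margin.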